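Let me start with what the two paths hold in common. Both begin from the same two molecules, `[CH:6]#[C:9]C(C)(C)C(=O)CC` and `C[S:2][OH:1]`. The alkyne has its triple bond between C6 and C9. C9 is bonded to a carbon that bears two methyl groups and the ketone carbonyl. C6 carries one hydrogen. The partner is small: a methyl group on S2, then O1, then H1.

The bookkeeping is shared too. O1-H1 breaks. H1 goes to one carbon of the alkyne, and S2 goes to the other. O1 stays on S2. Two bonds form and one breaks, whichever way the pair meets. C6-C9 is drawn triple in the reactant and double in the product, and S2-O1 goes from single to double.

Now the fork. It lies in which carbon takes which atom. I write out one way: `CCC(=O)C(C)(C)[C:9]#[CH:6].C[S:2][OH:1]>>CCC(=O)C(C)(C)[C:9](=[CH2:6])[S@:2](C)=[O:1]`. Here C6-H1 is a new bond, and C9-S2 is a new bond. The product is `[CH2:6]=[C:9]([S@:2](C)=[O:1])C(C)(C)C(=O)CC`, with C6 as a terminal methylene end. This is the sulfur at more substituted carbon path.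

I write out the other way: `CCC(=O)C(C)(C)[C:9]#[CH:6].C[S:2][OH:1]>>CCC(=O)C(C)(C)/[CH:9]=[CH:6]/[S@:2](C)=[O:1]`. Here C9-H1 is a new bond, and C6-S2 is a new bond. The product is `CCC(=O)C(C)(C)/C=C/[S@](C)=O`, with the sulfur on the end carbon. This is the sulfur at less substituted carbon path.

I now have my questions. How far have the new bonds come at each transition state? How high is each barrier, and how wide is the gap? What tells the two transition states apart? I leave them open and take them one at a time.

I fix my terms. The charges are IAO charges and the bond orders are of Wiberg's kind, in the IAO basis, at B3LYP-D3(BJ)/def2-SVP.

I take the path with S2 going to C9. C6-H1 has covered 39% of the way to its product bond order at the transition state of the sulfur at more substituted carbon path, and C9-S2 has covered 44% of the way to its product bond order. And the hydrogen in flight: how do its two bonds stand against each other? At the transition state of the sulfur at more substituted carbon path, O1-H1 and C6-H1 are about equally far along.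

I turn to the path with S2 going to C6. C9-H1 has covered 38% of the way to its product bond order at the transition state of the sulfur at less substituted carbon path, and C6-S2 has covered 45% of the way to its product bond order. I ask the same thing of its hydrogen. O1-H1 and C9-H1 are about equally far along at the transition state of the sulfur at less substituted carbon path.

Where does each saddle point stand on its path? The transition state is central in both paths.

Now for the heights. What follows is electronic energy at ωB97M-V/def2-TZVP on geometries from B3LYP-D3(BJ)/def2-SVP in the gas phase wherever nothing else is named, with each barrier counted from the separated molecules. I put the two barriers side by side. Going from the sulfur at less substituted carbon path to the sulfur at more substituted carbon path lowers the barrier in electronic energy above the separated molecules at ωB97M-V/def2-TZVP//B3LYP-D3(BJ)/def2-SVP in the gas phase by 3.8 kcal/mol, from 15.4 kcal/mol to 11.6 kcal/mol. That gives me the verdict on the pair. The sulfur at more substituted carbon path is favoured over the sulfur at less substituted carbon path, of the paths computed.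

Next I look for what separates the two transition states. I begin with the atoms of the reagent. The two paths are about the same in the share of its change in bond order that O1-H1 has made, the charge on S2, the charge on O1 and the charge on H1, all at the transition state.

I move on to the two carbons of the alkyne. The calculation has a charge of -0.36 e on C6 at the transition state of the sulfur at more substituted carbon path, beside a charge of -0.03 e on C9. The other path shows a charge of -0.18 e on C9 at the transition state of the sulfur at less substituted carbon path, beside a charge of -0.21 e on C6.

I go on to the two product sides. The reaction energy in electronic energy between the separate, relaxed molecules of the two sides at ωB97M-V/def2-TZVP//B3LYP-D3(BJ)/def2-SVP in the gas phase on the sulfur at less substituted carbon path, -30.4 kcal/mol, and that on the sulfur at more substituted carbon path, -29.8 kcal/mol, are about the same.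

One question remains: how does the gap look in the energies of the geometry optimisation? There, the barrier in electronic energy above the separated molecules at B3LYP-D3(BJ)/def2-SVP in the gas phase on the sulfur at less substituted carbon path, 8.6 kcal/mol, is higher than that on the sulfur at more substituted carbon path, 4.8 kcal/mol.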